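Notes to self on the thio-Claisen-type shift, starting at the reactant end, with every bond still as drawn. The reactant is `FC(F)(F)O[C:2]([S:7][CH2:6][CH:3]=[CH2:9])=[CH2:5]`. C2 carries three things: the oxygen that bears the trifluoromethyl group, the terminal methylene C5 through a double bond, and the sulfur S7. S7 is tied through the methylene C6 to an allyl unit, in which C3 is double-bonded to the terminal carbon C9. The product is `FC(F)(F)O[C:2](=[S:7])[CH2:5][CH2:9][CH:3]=[CH2:6]`.

Reading the two structures against each other gives the bookkeeping. C5-C9 forms. S7-C6 breaks. C2-S7 rises to a double bond, and C6-C3 rises to a double bond as well. C5-C2 drops to a single bond, and C3-C9 drops to a single bond. The six reacting atoms C2, C5, C9, C3, C6 and S7 make a ring of six atoms at the transition state, and the computed shape of that ring is a chair.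

Questions I want settled as I walk along the path. Where in the stretch of bond change does the transition state lie? Do the bond changes come in one go or in separate stages? How high is the barrier, and where does the energy stand near the product end?

Two conventions, so I do not trip over them later. For the bonding numbers, by bond order is meant the Wiberg bond order in the IAO basis, by charge the IAO charge. For the energies, what follows is electronic energy at B3LYP-D3(BJ)/def2-SVP in the gas phase wherever nothing else is named, with each barrier counted from the minimum at the reactant end of the path.

Now a point on the reactant side of the summit, where the things to look at are the gap between the two carbon termini and the state of the sulfur-carbon link. In the calculation, 24% into the stretch of the path in which the bonds change, the electronic energy at B3LYP-D3(BJ)/def2-SVP in the gas phase stands at 11.7 kcal/mol above the minimum at the reactant end of the path; C5-C9 is 2.50 Å long (bond order 0.12), S7-C6 is 2.07 Å long (0.78).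

Next thing to look for is the top itself. On its location, the transition state lies at 48% of the stretch of the path in which the bonds change. Going by the bonds, judged by how far the bond changes have come, the transition state is central. For the two bonds that are made and broken I note the midpoints as computed, side by side: C5-C9 is half changed at 54% of the stretch of the path in which the bonds change, and S7-C6 is half changed at 48% of that stretch. On the question of stages, along the path the bonds change in one stage.

The height of the summit comes out as a barrier of 17.5 kcal/mol in electronic energy above the minimum at the reactant end of the path at B3LYP-D3(BJ)/def2-SVP in the gas phase. A single-point energy on the same geometries gives a barrier of 23.9 kcal/mol in electronic energy above the minimum at the reactant end of the path at ωB97M-V/def2-TZVP//B3LYP-D3(BJ)/def2-SVP in the gas phase.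

What remains is the product side, where I want to see the new carbon-carbon link, what is left between sulfur and its old allyl carbon, and the energy against the starting minimum. Close to the end of the stretch, 97% into the stretch of the path in which the bonds change, the electronic energy at B3LYP-D3(BJ)/def2-SVP in the gas phase stands at 1.1 kcal/mol below the minimum at the reactant end of the path; C5-C9 is 1.59 Å long (bond order 0.92), S7-C6 is 2.80 Å long (0.07).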